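What has to be known before any barrier is asked about? The atoms, and what each one is in its molecule. `O=[C:4]=[CH:1][OH:13].N[C:11]#[N:5]>>N/[C:11](=[N:5]/[H])[C:4](=O)[CH:1]=[O:13]` is the first reaction, and it has two molecules on its left side. In `O=[C:4]=[CH:1][OH:13]` C4 is the middle carbon of a cumulated unit: it is doubly bonded to an unlabelled oxygen on one side and to C1 on the other. C1 carries one hydrogen and the hydroxyl oxygen O13, and O13 carries H13. In `N[C:11]#[N:5]` C11 is the carbon of a cyano group, triply bonded to N5, and its remaining bond goes to an amino group. N5 is the terminal nitrogen and carries nothing else.

Which bonds must change to reach `N/[C:11](=[N:5]/[H])[C:4](=O)[CH:1]=[O:13]`? Two bonds form: C11-C4 forms and joins the two molecules, and N5-H13 forms at the nitrogen end of the cyano group. One bond breaks: O13-H13 breaks. C1-C4 drops to a single bond, and C1-O13 rises to a double bond. C11-N5 is drawn triple on the left and double on the right. What is there at the end that was absent at the start? C1 is now the carbon of an aldehyde group, C4 is a ketone carbon between C1 and C11, and C11 holds the amino group and an imine nitrogen, N5, with the former H13 on it. The reacting atoms C4, C1, O13, H13, N5 and C11 form a ring of six atoms at the transition state.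

`[H]/[N:10]=[C:15](C)/[N:14]=[C:2](/NN)[CH3:7]>>C/[C:15]([NH2:10])=[N:14]/[C:2](NN)=[CH2:7]` is the second reaction, and one molecule stands on each side of it. In `[H]/[N:10]=[C:15](C)/[N:14]=[C:2](/NN)[CH3:7]` N10 is an imine nitrogen with one hydrogen of its own, doubly bonded to C15. C15 carries a methyl group and is singly bonded to N14. N14 is doubly bonded to C2. C2 carries a hydrazino group and the methyl carbon C7, and H7 is one of the three hydrogens on C7. What has to change here? N10-H7 forms and C7-H7 breaks, one bond each. C2-C7 rises to a double bond, C2-N14 drops to a single bond, C15-N14 rises to a double bond, and C15-N10 drops to a single bond. In `C/[C:15]([NH2:10])=[N:14]/[C:2](NN)=[CH2:7]` N10 is an amino nitrogen and C7 is a terminal methylene carbon, while the hydrazino group on C2 and the methyl group on C15 stand where they stood. The reacting atoms N10, C15, N14, C2, C7 and H7 form a ring of six atoms at the transition state.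

Where are the two alike, read off the drawings? In each a hydrogen leaves one atom and ends on a nitrogen that was multiply bonded to carbon, and in each the multiple bonds along the chain shift. Where do they differ? In the first reaction the hydrogen leaves an oxygen, and a carbon-carbon bond is made between two molecules. In the second reaction the hydrogen leaves a methyl carbon, and every bond between heavy atoms present at the end was already there at the start, some with changed order. The first reaction has oxygen atoms and a cyano group; the second reaction has a hydrazino group and two methyl groups. Which of these points does the comparison name? The first reaction starts from two molecules, the second reaction from one; in both a hydrogen is among the atoms whose bonds form or break.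

Before any energy is quoted, a sceptic asks at what level it stands and from where it is counted. The level is ωB97M-V/def2-TZVP on geometries from B3LYP-D3(BJ)/def2-SVP in the gas phase throughout; the first reaction's barriers are counted from the separated molecules, the second's from the minimum at the reactant end of the path. And the terms beyond the electronic energy, where do they come from? Zero-point and thermal terms come from the frequencies at B3LYP-D3(BJ)/def2-SVP, at 298.15 K. How high is each barrier in each kind of energy? The first reaction's barrier in kcal/mol: electronic energy 15.8; with zero-point energy 14.9; enthalpy 13.7; free energy (harmonic, 1 atm) 26.9; free energy (low modes after Grimme, 1 M) 25.0. The second reaction's barrier in kcal/mol: electronic energy 27.2; with zero-point energy 24.1; enthalpy 23.6; free energy (harmonic, 1 atm) 24.6; free energy (low modes after Grimme, 1 M) 24.6.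

Which step between neighbouring kinds of energy needs to be set side by side? According to the calculation, going from enthalpy to free energy (harmonic, 1 atm) moves the first reaction's barrier by +13.2 kcal/mol and the second reaction's by +1.0 kcal/mol: the first reaction's step is the higher by 12.2 kcal/mol. Is such a step unusual among reactions of its own kind? +13.2 kcal/mol is the first reaction's step from enthalpy to free energy; the 1,302 computed reactions from two molecules have a median of +12.4 kcal/mol, with the first tenth at +10.4 kcal/mol and the last at +14.0 kcal/mol: it lies between the two tenths. Likewise, among the 6,951 computed reactions from one molecule the step from enthalpy to free energy has a median of +0.4 kcal/mol and its first and last tenth at -0.7 kcal/mol and +1.7 kcal/mol: the second reaction's, +1.0 kcal/mol, lies between these two tenths. The fifth kind of energy also has another standard state; what does that do? Moving the standard state from 1 atm to 1 M lowers the free-energy barrier by 1.9 kcal/mol at 298.15 K (RT ln 24.46) where two molecules become one saddle point, as in the first reaction, and leaves it as it is where one species goes in, as in the second reaction. With all five kinds in hand, how do the two barriers stand to each other at the two ends of the series? The second reaction's barrier is the higher by 11.4 kcal/mol in electronic energy and the lower by 0.4 kcal/mol in free energy (low modes after Grimme, 1 M): the two have changed places. How do other pairs of this kind behave at that step? The step from enthalpy to free energy is the higher for the reaction from two molecules, as in 100 of 100 pairs of this kind. At the saddle point the two partners are one structure: what were free motions of two whole molecules are vibrations of one; that costs entropy, and so free energy at 298.15 K.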